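`CO/[CH:8]=[CH:6]/[CH:9]=[CH:4]\[CH:5]=[C:1](\OC)[CH3:10]`

In this reaction, H10-C8 has to form and H10-C10 has to break: `CO/[CH:8]=[CH:6]/[CH:9]=[CH:4]\[CH:5]=[C:1](\OC)[CH3:10]>>CO[CH2:8]/[CH:6]=[CH:9]\[CH:4]=[CH:5]/[C:1](OC)=[CH2:10]`. The step drawn here, read from left to right, is a [1,7]-sigmatropic hydrogen shift. The reactant is an open-chain triene on a backbone of seven carbons, read along the chain as C8, C6, C9, C4, C5, C1, C10. Its three double bonds are C6-C8, C4-C9 and C1-C5, and the single bonds C6-C9 and C4-C5 link them. The two reacting carbons are the ends of that chain. C8 is a vinyl carbon that bears one hydrogen and a methoxy group. C10 is a methyl carbon on C1, and H10 is one of its three hydrogens. C1 bears another methoxy group, alongside C10 and C5. As drawn, C6-C8 is a trans double bond and C4-C9 a cis double bond, with C6 and C5 on the same side of it. Across C1-C5, the methyl carbon C10 stands cis to C4.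

H10-C10 breaks, and H10-C8 forms at the far end of the chain. C1-C5, C4-C9 and C6-C8 each drop to a single bond. C10-C1, C5-C4 and C9-C6 each rise to a double bond. The product is again an open-chain triene, with C4-C5 and C6-C9 drawn as cis double bonds. C10 is now a methylene end on C1, which still bears its methoxy group, and C8 is a saturated carbon with two hydrogens, the former H10 among them, and its methoxy group.

Barriers from the reactant at its lowest located minimum, in electronic energy, in the gas phase, on geometries optimised at B3LYP-D3(BJ)/def2-SVP. This step's barrier is 36.4 kcal/mol at M06-2X/def2-TZVP and 36.7 kcal/mol at ωB97M-V/def2-TZVP: it moves by +0.3 kcal/mol. Its class, 210 steps computed alike, has a median of +1.3 kcal/mol for that change, with eight of ten from +0.7 kcal/mol to +1.8 kcal/mol: this step lies under the lower end of that span. The barrier at M06-2X/def2-TZVP with the class's median added came within 0.6 kcal/mol of the barrier at ωB97M-V/def2-TZVP in eight of ten or more of these steps: allow for as much on a next step of the class. This step's own sum, 37.7 kcal/mol, misses its barrier at ωB97M-V/def2-TZVP by 1.0 kcal/mol: more than the allowance; without the median added the miss is 0.3 kcal/mol; this step is itself among the 210 steps counted.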